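Look at the two structures the way the forecaster did, with nothing but the drawings. The forecaster thought at once of the product as a species that should lie high above the open chain. Here is what you can read for yourself. The reactant is `[O:3]=[C:8]=[CH:4][CH:2]=[CH2:9]`, an open chain of four carbons ending in an oxygen. The product is `[O+:3]1=[C-:8][CH:4]=[CH:2][CH2:9]1`, a ring of five atoms in which O3 carries a formal positive charge and C8 a formal negative one. What has to happen? One new bond, C9-O3, forms, and no bond breaks. Within the chain, C4-C8 drops to a single bond, C4-C2 rises to a double bond, and C2-C9 drops to a single bond.

From there the forecaster reasoned about C8, which would be left with a lone pair and only two neighbours. It reasoned that such a centre should be costly to create, and that the open chain would give up its conjugation on closing. The forecaster argued that the climb should be dominated by the cost of making that product. It expected an extra price as well, since the straight oxygen end of the chain would have to bend before O3 could reach C9. Where would the saddle point then sit? The forecaster concluded that it should look like the product, with the ring expected to be largely closed. The C9-O3 distance was expected to lie between a mere contact and the final ring bond, and the forecaster judged that it should lean toward the bonded side.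

Now to the computed path. You start with geometry, at the new bond. The optimised saddle point, where the reacting atoms form a ring of five atoms, has C9-O3 measuring 1.98 Å at the transition state. On this distance, the forecast of 1.90 Å for C9-O3 is 0.08 Å shorter than the calculated value and counts as a hit. For reference, the closed ring shows C9-O3 measuring 1.45 Å at the product end of the path. The saddle point carries a single imaginary frequency of 470i cm-1, and the path runs in one stage.

How do you describe the bonding there? A word on definitions: charges are IAO charges and bond orders are Wiberg bond orders in the IAO basis, at B3LYP-D3(BJ)/def2-SVP. The new bond appears with a C9-O3 bond order of 0.48 at the transition state. Along the carbon chain you find a C4-C8 bond order of 1.21, a C4-C2 bond order of 1.65 and a C2-C9 bond order of 1.23. The old carbon-oxygen link stands with a C8-O3 bond order of 1.82. What of the two atoms that join? The charges are -0.32 e on C9 at the reactant end of the path and -0.27 e on C9 at the transition state. For the oxygen the calculation has -0.26 e on O3 at the reactant end of the path and -0.22 e on O3 at the transition state. How far along is the new bond? By the bond-order count, C9-O3 has made 51% of its change in bond order. Concerning the place of the saddle point on the path, the blind forecast that the transition state would be late does not hold: the transition state is central.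

That leaves the energies, and you need a convention for them: the level is ωB97M-V/def2-TZVP//B3LYP-D3(BJ)/def2-SVP in the gas phase and the energies are given in electronic energy, unless something else is named; a barrier is counted from the minimum at the reactant end of the path. Ring closure comes with a reaction energy of 35.9 kcal/mol in electronic energy between the minima at the two ends of the path at ωB97M-V/def2-TZVP//B3LYP-D3(BJ)/def2-SVP in the gas phase. And how high is the climb? The calculation finds a 58.4 kcal/mol barrier in electronic energy above the minimum at the reactant end of the path at ωB97M-V/def2-TZVP//B3LYP-D3(BJ)/def2-SVP in the gas phase. The blind forecast of 45.0 kcal/mol for the barrier in electronic energy above the minimum at the reactant end of the path at ωB97M-V/def2-TZVP//B3LYP-D3(BJ)/def2-SVP in the gas phase lies 13.4 kcal/mol under the calculated value.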